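`COC(=O)[N:4]=[N+:9]=[N-:6].FC(F)C[C:2]#[CH:3]>>COC(=O)[n:4]1[n:9][n:6][c:2](CC(F)F)[cH:3]1`

`COC(=O)[N:4]=[N+:9]=[N-:6].c1coc(C[C:2]#[CH:3])n1>>COC(=O)[n:4]1[n:9][n:6][c:2](Cc2ncco2)[cH:3]1`

One class holds both reactions shown: taken from left to right as drawn, either one is a 1,3-dipolar cycloaddition of an azide to an alkyne.

One group is swapped between the two: the difluoromethyl member has a difluoromethyl group where the oxazol-2-yl member has an oxazol-2-yl group. The first is attached through its carbon, which also holds two fluorines and a hydrogen. The second is a five-membered ring of three carbons, one oxygen and one nitrogen, attached through the ring carbon between the oxygen and the nitrogen.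

Left-hand side, both members: two separate molecules. One is the azide, identical in both, a chain N4, N9, N6 with a methoxycarbonyl group on N4. The other is a terminal alkyne, with the triple bond between C2 and C3, a hydrogen on C3, a methylene carbon on C2 and the swapped group on that methylene.

Right-hand side, both members: one molecule, holding a new five-membered ring of three nitrogens and two carbons. N4-C3 forms and N6-C2 forms, and these two new bonds close the ring N4, N9, N6, C2, C3. Gone are the triple bond between C3 and C2 and the double bonds of the azide chain; each of those atom pairs stays bonded, now by a ring bond.

The swapped group sits not on a reacting atom but on a neighbour of one: on the left-hand side the methylene carbon stands between it and C2. On the right-hand side that methylene stands on ring atom C2, with the group one atom beyond it.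

Two reaction energies within 1.0 kcal/mol of each other are too close to call; otherwise the more negative one is named as the lower; only the level changes; the reaction energies stay electronic and in the gas phase; both reaction energies are defined alike: the difference between the separate, relaxed molecules of the two sides, with the left-hand side subtracted; the same structures, those optimised at B3LYP-D3(BJ)/def2-SVP, are used at both levels.

At B3LYP-D3(BJ)/def2-SVP the reaction energy of the difluoromethyl member is -69.7 kcal/mol and that of the oxazol-2-yl member -71.1 kcal/mol: a difference of 1.4 kcal/mol, and the oxazol-2-yl member lies lower.

The reaction energies at ωB97M-V/def2-TZVP are -68.3 kcal/mol (the difluoromethyl member) and -69.5 kcal/mol (the oxazol-2-yl member), so that the oxazol-2-yl member lies 1.2 kcal/mol lower.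

The difference, the oxazol-2-yl member's reaction energy less the difluoromethyl member's, is itself a reaction energy: that of a formal exchange, the oxazol-2-yl member's reaction run forwards and the difluoromethyl member's run backwards.

The difluoromethyl member's reaction energy shifts by +1.4 kcal/mol between B3LYP-D3(BJ)/def2-SVP and ωB97M-V/def2-TZVP; the oxazol-2-yl member's shifts by +1.6 kcal/mol: the difference goes from -1.4 kcal/mol to -1.2 kcal/mol, a change of 0.2 kcal/mol.

For this class the count runs over 420 pairs, which draw on 327 reactions: the median sizes are 0.6 kcal/mol for the shift of a reaction energy and 0.4 kcal/mol for the change of a difference; in eight pairs out of ten the change stays at 0.8 kcal/mol or less; 264 pairs can be ranked at B3LYP-D3(BJ)/def2-SVP, and at ωB97M-V/def2-TZVP the ranking is unchanged in 237, reversed in none and lost, as too close, in 27; that count includes this pair.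

On a further pair from this class, the difference at ωB97M-V/def2-TZVP can be put equal to the one at B3LYP-D3(BJ)/def2-SVP, a rule that is off by 0.8 kcal/mol or less eight times out of ten; of the 264 ranked pairs the ranking survives in 237; one reaction energy alone shifts by 0.6 kcal/mol in the median, more than the 0.4 kcal/mol of a difference but short of double; the 0.8 kcal/mol reflects how the differences scatter, not how accurate either level is.

Held against that rule, this pair's difference changes by 0.2 kcal/mol, within the rule's 0.8 kcal/mol; and the oxazol-2-yl member keeps the lower reaction energy from B3LYP-D3(BJ)/def2-SVP to ωB97M-V/def2-TZVP.

How often such an estimate holds was counted on some computed cases of the class; for further cases it may hold less often.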